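How high is the climb for this step, and what does its transition state look like?

Let us start with what the forecaster had in front of it. It could see the structures, the bonds that change, the level, the medium and what was asked; it could see no number of the calculation. The step, with its reacting atoms labelled, is `O=Cc1cc[c:4]([O:8]/[CH:3]=[N:2]/c2ccccc2)cc1>>O=Cc1cc[c:4]([N:2](c2ccccc2)[CH:3]=[O:8])cc1`. The step drawn here, read from left to right, is a Chapman rearrangement. Read the left side with me. C4 is a ring carbon with a formyl group across the ring from it, and it carries O8. O8 is joined to C3, and C3 carries a double bond to N2, which bears a phenyl ring. On the right side N2 carries both rings and C3, and C3 carries O8 as a carbonyl oxygen. So C4-N2 forms, C4-O8 breaks, O8-C3 rises to a double bond and C3-N2 drops to a single bond.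

From there the forecaster reasoned its way to a barrier. It reasoned that N2 could reach C4 only through a tight cyclic arrangement with C4 flanked by N2 and O8. It expected that arrangement to be costly. It also expected the attacked ring to take on negative charge at C4, and it judged that both features would make for a high barrier. The forecaster reasoned that the formyl group would help by pulling electron density out of the ring. It concluded that this help would bring the barrier down from its unaided height.

The forecaster expected both partial bonds to be long at the transition state. It reasoned that the larger nitrogen would make C4-N2 a little longer than C4-O8. It thought that the tight arrangement would force a compact, roughly synchronous geometry. It reasoned that a product with a strong amide carbonyl should rule out a late transition state, and it concluded that the transition state would be central.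

Now the calculation, energies to begin with. Energies are given in free energy (harmonic, 1 M) at ωB97M-V/def2-TZVP//B3LYP-D3(BJ)/def2-SVP in the gas phase, unless something else is named, and a barrier is counted from the reactant at its lowest located minimum. Comparing the two sides of the step, the calculation arrives at a reaction energy of -16.6 kcal/mol in free energy (harmonic, 1 M) between the separate, relaxed molecules of the two sides at ωB97M-V/def2-TZVP//B3LYP-D3(BJ)/def2-SVP in the gas phase. The path runs in one stage. Two surroundings can be tried on the saddle point. Going from the gas phase to the SMD (solvation model based on density) continuum model of toluene at B3LYP-D3(BJ)/def2-SVP, in electronic energy, lowers the barrier, counted from the reactant at its lowest located minimum, by 2.0 kcal/mol. Going from the gas phase to the SMD (solvation model based on density) continuum model of acetonitrile at B3LYP-D3(BJ)/def2-SVP, in electronic energy, lowers the barrier, counted from the reactant at its lowest located minimum, by 4.2 kcal/mol. Now the climb itself. Keeping the structures of the saddle point and of the minima on both sides as B3LYP-D3(BJ)/def2-SVP gave them, the barrier in free energy (harmonic, 1 M) above the reactant at its lowest located minimum in the gas phase is 39.9 kcal/mol at B3LYP-D3(BJ)/def2-SVP, 38.7 kcal/mol at B3LYP-D3(BJ)/def2-TZVP, 42.3 kcal/mol at M06-2X/def2-TZVP, 39.2 kcal/mol at ωB97X-D/6-311+G(d,p) and 39.5 kcal/mol at ωB97M-V/def2-TZVP. The blind forecast of 36.0 kcal/mol for the barrier in free energy (harmonic, 1 M) above the reactant at its lowest located minimum at ωB97M-V/def2-TZVP//B3LYP-D3(BJ)/def2-SVP in the gas phase was 3.5 kcal/mol too low.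

Next come the two bonds at the reacting carbon. The new bond reaches C4-N2 measuring 1.42 Å at the product end of the path, passing through C4-N2 measuring 1.81 Å at the transition state. The forecast of 2.05 Å for C4-N2 was 0.24 Å too long. The carbon-oxygen bond starts from C4-O8 measuring 1.38 Å at the reactant end of the path and passes through C4-O8 measuring 1.69 Å at the transition state. The forecast of 1.95 Å for C4-O8 was 0.26 Å too long.

How far have the bonds come? Bond orders are Wiberg bond orders in the IAO basis and charges are IAO charges, at B3LYP-D3(BJ)/def2-SVP. At the reacting carbon the calculation shows C4-N2 with a bond order of 0.53 at the transition state and C4-O8 with a bond order of 0.59. The bonds around C3 show O8-C3 with a bond order of 1.32 and C3-N2 with a bond order of 1.54. On the nitrogen side the computed charges are N2 with a charge of -0.31 e at the reactant end of the path, then N2 with a charge of -0.19 e at the transition state. On the oxygen side they are O8 with a charge of -0.27 e at the reactant end of the path, then O8 with a charge of -0.35 e at the transition state. C4-N2 stands at 50% of its change in bond order, and C4-O8 stands at 42% of its change in bond order. On average the two forming and breaking bonds stand at 46% of their change in bond order, alongside a synchronicity of 0.91 at the transition state. The blind forecast that the transition state would be central holds: the transition state is central.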